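Start with what hangs on the reacting atoms in `C[N-:9][N+:5]#[C:1]C(F)(F)F.CS[C:7]#[C:3]C>>CS[c:7]1[c:1](C(F)(F)F)[n:5][n:9](C)[c:3]1C`: a trifluoromethyl group on C1, a methyl group on N9, a methylthio group on C7 and a methyl group on C3.

The step drawn here, read from left to right, is a 1,3-dipolar cycloaddition of a nitrile imine to an alkyne.

The nitrile imine is a chain of three reacting atoms, C1, N5 and N9, in that order. C1 carries the trifluoromethyl group and is drawn with a triple bond to N5. N5 carries the formal plus charge and bears no group of its own. N9 carries the formal minus charge, has a single bond to N5, and bears the methyl group. The two ends of this chain are C1 and N9, and those are the atoms that gain new bonds.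

The alkyne has two reacting atoms, C7 and C3, joined by a triple bond. Sulfur sits directly on C7, and that sulfur carries a methyl group of its own. C3 bears a plain methyl group. Neither alkyne carbon has a hydrogen on it, and the two ends differ, so the drawing has to say which end meets which. It pairs the carbon end of the chain with the sulfur-bearing carbon, and the nitrogen end with the methyl-bearing carbon.

Two bonds form: C1-C7 joins carbon to carbon, and N9-C3 joins nitrogen to carbon. C1-N5 drops from a triple bond to a double bond, and C7-C3 drops from a triple bond to a double bond.

What is new in the product is a five-membered pyrazole ring, drawn with no formal charges. The trifluoromethyl and methylthio groups now stand on neighbouring ring carbons, C1 and C7, and the two methyl groups stand on neighbouring ring atoms, N9 and C3.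

Both barriers count from the separated molecules, at B3LYP-D3(BJ)/def2-SVP, with geometries and harmonic frequencies of that level, as ideal gases at 298.15 K and 1 atm each; in this class two molecules meet at the saddle point. A Gibbs free energy of activation adds to the electronic barrier the changes in zero-point energy, thermal enthalpy and, times minus the temperature, entropy. 4.6 kcal/mol in electronic energy, 19.9 kcal/mol in free energy: a correction of +15.3 kcal/mol. By itself the entropy term is +15.0 kcal/mol: two molecules that moved freely are one unit at the saddle point, and that motion is now vibration. Four in five of 108 counted reactions of the class show a correction from +11.3 kcal/mol to +13.9 kcal/mol, median +12.3 kcal/mol; here it lies over that range. Among these reactions a correction of +12.3 kcal/mol brought the electronic barrier to the one in free energy, within a margin of 1.6 kcal/mol, in at least four cases in five. Here: 4.6 kcal/mol plus 12.3 kcal/mol makes 16.9 kcal/mol, against 19.9 kcal/mol computed: 3.0 kcal/mol apart, outside the margin.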